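Four bonds are at stake in `O=C[N:3]=[CH2:4].C[CH2:5][CH2:6][OH:2]>>[O:2]=[CH2:6].C[CH2:5][CH2:4][NH:3]C=O`: C5-C4 and H2-N3 have to be made, C6-C5 and O2-H2 have to be broken. Its class: steps of two public data sets, computed anew, in which bonds between the same elements form, break and change their order in the same pattern.

One partner is `[CH2:4]=[N:3]C=O`, an imine. Its double bond runs between N3 and the methylene end C4, which carries two hydrogens and nothing else. N3 carries a formyl group and no hydrogen. The other partner is `C[CH2:5][CH2:6][OH:2]`, the straight-chain alcohol propanol. Its carbon chain runs from a methyl group through C5 to C6. O2 sits on C6 and holds H2, the hydroxyl hydrogen. C5 carries the methyl group and two hydrogens, and C6 carries two hydrogens besides its bonds to C5 and O2. Neither molecule has a ring or a formal charge.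

The alcohol is cut between C5 and C6. C5 takes its methyl group over to C4, and that makes a new carbon-carbon bond. H2 leaves O2 and goes to N3. So the carbon end of the imine double bond takes a carbon, and the nitrogen end takes a hydrogen. The C4-N3 bond drops to a single bond, and the C6-O2 bond rises to a double bond. The formyl group and the methyl group are bystanders, with no bond to either of them changing. At the saddle point the reacting atoms form a ring of six atoms: C5, C4, N3, H2, O2 and C6.

C6 and O2 come away as `[CH2:6]=[O:2]`, formaldehyde. The other product is `C[CH2:5][CH2:4][NH:3]C=O`, a formamide, in which N3 now bears the former H2, the formyl group and a propyl chain attached through C4.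

Geometries from B3LYP-D3(BJ)/def2-SVP; on them electronic energies in the gas phase, barriers from the separated molecules. -6.5 kcal/mol: by so much this step's barrier moves from B3LYP/def2-SVP, 60.3 kcal/mol, to B3LYP-D3(BJ)/def2-SVP, 53.8 kcal/mol. Among the 130 steps of its class computed alike the median move is -6.7 kcal/mol; between -8.1 kcal/mol and -5.5 kcal/mol lie eight of ten: this step lies inside that span. A next step of this class computed alike: its barrier at B3LYP/def2-SVP plus the class's median, give or take 1.4 kcal/mol, is what to expect at B3LYP-D3(BJ)/def2-SVP: it held in eight of ten or more of these steps. For this step the sum is 53.6 kcal/mol and the barrier at B3LYP-D3(BJ)/def2-SVP 53.8 kcal/mol: 0.2 kcal/mol apart, within the allowance; with nothing added the two barriers lie 6.5 kcal/mol apart; this step is one of the 130 steps counted.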